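`Br[C:2]#[N+:8][O-:6].CC[C:9]#[C:5]C(=O)OC`

Bromine is the one substituent on the reacting carbon C2 of `Br[C:2]#[N+:8][O-:6]`; in the partner `CC[C:9]#[C:5]C(=O)OC`, an ethyl group sits on C9 and a methyl ester group on C5, the two ends of the triple bond. The step as drawn is `Br[C:2]#[N+:8][O-:6].CC[C:9]#[C:5]C(=O)OC>>CC[c:9]1[o:6][n:8][c:2](Br)[c:5]1C(=O)OC`. The step drawn here, read from left to right, is a 1,3-dipolar cycloaddition of a nitrile oxide to an alkyne. The first reactant is a chain in which C2 is joined by a triple bond to N8, which carries a formal positive charge, and N8 is joined by a single bond to O6, which carries a formal negative charge. The product is `CC[c:9]1[o:6][n:8][c:2](Br)[c:5]1C(=O)OC`, an isoxazole: one neutral molecule built on a ring of five atoms. The nitrile oxide contributes C2, N8 and O6 to that ring, and the alkyne contributes C5 and C9. Two bonds are new on the product side. C2-C5 forms between the carbon end of the nitrile oxide and the alkyne carbon that bears the ester group. O6-C9 forms between the oxygen end of the nitrile oxide and the alkyne carbon that bears the ethyl group. No bond is gone on the product side. C2-N8 drops to a double bond, and C5-C9 drops to a double bond. The formal charges on N8 and O6 are absent from the product as drawn. Energies, geometries and harmonic frequencies alike come from B3LYP-D3(BJ)/def2-SVP, gas phase; in this class two molecules become one; both reaction energies are differences between the separate, relaxed molecules of the two sides, product side less reactant side. The electronic reaction energy of this step, -93.1 kcal/mol, becomes -88.9 kcal/mol with zero-point energy: the correction amounts to +4.2 kcal/mol. Zero-point energy is what vibrations hold even at absolute zero; two molecules end as one, so free motion has turned into further vibrations, and the product side holds more zero-point energy. For the 22,029 computed steps of whatever class in which two molecules become one, the largest with 28 non-hydrogen atoms, around a median of +4.5 kcal/mol, four in five of the corrections lie from +3.4 kcal/mol to +5.6 kcal/mol; so a step of no known class is estimated by its electronic reaction energy plus 4.5 kcal/mol, with 1.1 kcal/mol as the margin. That margin comes from the classes counted, most of them cycloadditions, and holds less often outside them. The 231 steps counted for this class have their median correction at +4.7 kcal/mol, and four in five of the corrections lie between +3.9 kcal/mol and +5.1 kcal/mol; this step lies inside that range. To estimate the reaction energy with zero-point energy of a further step of this class, add 4.7 kcal/mol to its electronic reaction energy and allow 0.8 kcal/mol (how far that range reaches from its median); the two margins come from how far the corrections scatter; the error of the level itself is in neither. On this step the coarser rule gives -88.6 kcal/mol against -88.9 kcal/mol computed: 0.3 kcal/mol apart, inside the coarser rule's margin of 1.1 kcal/mol. With the class known, -93.1 kcal/mol plus 4.7 kcal/mol comes to -88.4 kcal/mol, which leaves 0.5 kcal/mol to the computed -88.9 kcal/mol, inside the class's margin of 0.8 kcal/mol; here the coarser rule comes nearer.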